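What does swapping the pentafluorophenyl group on the nitrogen for a 4-methoxyphenyl group do to this ring opening?

Start with the drawings, `N#C[C:8]1(C#N)[CH2:4][N:2]1c1c(F)c(F)c(F)c(F)c1F` and `COc1ccc([N:2]2[CH2:4][C:8]2(C#N)C#N)cc1`. Each has a three-membered ring of one nitrogen and two carbons. N2 carries the aryl group, C8 carries two cyano groups, and C4 is a plain methylene. The labelled step for the pentafluorophenyl member is `N#C[C:8]1(C#N)[CH2:4][N:2]1c1c(F)c(F)c(F)c(F)c1F>>N#C[C-:8](C#N)[N+:2](c1c(F)c(F)c(F)c(F)c1F)=[CH2:4]`. C8-C4 breaks and N2-C4 rises to a double bond, and the open form is drawn with a positive charge on N2 and a negative charge on C8. The group that varies sits directly on N2, one of the two atoms of N2-C4, and one bond from both C4 and C8. Everything else in the two molecules is identical.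

From these structures the forecaster reasoned that N2 would take on positive charge on the way to the transition state. The forecaster expected the 4-methoxyphenyl ring to feed electron density into N2 and to stabilise that transition state. The forecaster thought the pentafluorophenyl ring would favour the amine form of the reactant and make positive charge on N2 costly. It concluded that the 4-methoxyphenyl member would have the lower barrier. The forecaster guessed a size for the gap as well, since it expected the positive charge to stand directly on the atom holding the aryl group.

Unless something else is named, an energy here is an electronic energy at ωB97M-V/def2-TZVP on geometries from B3LYP-D3(BJ)/def2-SVP in the gas phase, and a barrier is counted from the reactant at its lowest located minimum. As to the order of the two members, the blind forecast that the 4-methoxyphenyl member would have the lower barrier holds: the barrier in electronic energy above the reactant at its lowest located minimum at ωB97M-V/def2-TZVP//B3LYP-D3(BJ)/def2-SVP in the gas phase for the 4-methoxyphenyl member, 31.7 kcal/mol, is lower than that for the pentafluorophenyl member, 38.5 kcal/mol. Set side by side in the calculation, the barrier in electronic energy above the reactant at its lowest located minimum at ωB97M-V/def2-TZVP//B3LYP-D3(BJ)/def2-SVP in the gas phase of the 4-methoxyphenyl member lies 6.8 kcal/mol below that of the pentafluorophenyl member. For the size of that gap, the blind forecast of 5.0 kcal/mol for the gap by which the 4-methoxyphenyl member would lie below the other, both barriers taken in electronic energy above the reactant at its lowest located minimum at ωB97M-V/def2-TZVP//B3LYP-D3(BJ)/def2-SVP in the gas phase, came out 1.8 kcal/mol too small, which counts as a hit.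

Now look at the two transition states. The bond to ask about at each one is C8-C4, the bond that breaks. In the optimised structures, C8-C4 at the transition state of the 4-methoxyphenyl member, 1.99 Å, is shorter than that bond at the transition state of the pentafluorophenyl member, 2.04 Å. By bond order is meant the Wiberg bond order in the IAO basis, at B3LYP-D3(BJ)/def2-SVP. Along the path, the transition state of the pentafluorophenyl member is late, and the transition state of the 4-methoxyphenyl member is central.

The step ends at the open form, with its charges drawn on N2 and C8. For that end point, the reaction energy in electronic energy between the separate, relaxed molecules of the two sides at ωB97M-V/def2-TZVP//B3LYP-D3(BJ)/def2-SVP in the gas phase for the pentafluorophenyl member, 10.8 kcal/mol, is higher than that for the 4-methoxyphenyl member, 5.1 kcal/mol. The method that supplied the geometries has its own pair of barriers, and there the barrier in electronic energy above the reactant at its lowest located minimum at B3LYP-D3(BJ)/def2-SVP in the gas phase for the pentafluorophenyl member, 29.2 kcal/mol, is higher than that for the 4-methoxyphenyl member, 23.8 kcal/mol.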